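What sits on the reacting atoms of `Fc1ccc([C:6]#[N+:7][O-:2])cc1.Br[C:3]#[CH:8]>>Fc1ccc(-[c:6]2[n:7][o:2][cH:8][c:3]2Br)cc1`? C6 carries a benzene ring with a fluorine atom in the para position, and N7 stands between C6 and O2. C3 carries a bromine atom and C8 a hydrogen atom, and these two carbons share a triple bond. Partner A is `[O-:2][N+:7]#[C:6]c1ccc(F)cc1`, which bears O2, C6 and N7, and partner B is `[CH:8]#[C:3]Br`, which bears C3 and C8. As drawn, from left to right, this step is a 1,3-dipolar cycloaddition of a nitrile oxide to an alkyne.

Which bonds have to form? Two bonds form, C6-C3 and O2-C8. The product is a ring of five atoms, with the fluorinated aryl group and the bromine on neighbouring carbons.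

Which of the two new bonds should be further along at the transition state? The forecaster reasoned that the bromine on C3 would lower the empty pi orbital of the alkyne and make C3 somewhat electrophilic. It reasoned that the carbon end of the dipole would be the more heavily involved terminus, and that the oxygen end would be poorer at forming its bond. The forecaster expected C6-C3 to be shorter and further along than O2-C8. The forecaster argued that the two partners would be electronically complementary, and that this would keep the barrier down.

How long are the two forming bonds at the saddle point? The optimised structure has a single imaginary frequency of 446i cm-1 and C6-C3 at 2.28 Å and O2-C8 at 2.25 Å at the transition state. The forecast of 2.20 Å for C6-C3 came out 0.08 Å too short, which counts as a hit. On the oxygen side, the forecast of 2.40 Å for O2-C8 came out 0.15 Å too long, which counts as a hit. The finished ring has C6-C3 measuring 1.44 Å at the product end of the path and O2-C8 measuring 1.34 Å.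

How far has each bond come? By bond order is meant the Wiberg bond order in the IAO basis, by charge the IAO charge, at B3LYP-D3(BJ)/def2-SVP. The bond order of C6-C3 at the transition state, 0.24, and that of O2-C8, 0.22, are about the same. C6-C3 stands at 20% of its change in bond order at the transition state, and O2-C8 stands at 19% of its change in bond order. The blind forecast that C6-C3 would be further along than O2-C8 at the transition state does not hold: C6-C3 and O2-C8 are about equally far along at the transition state. The bonds within the partners stand at an N7-O2 bond order of 1.42 at the transition state, a C6-N7 bond order of 2.10 and a C3-C8 bond order of 2.58.

Where between the two ends of the path does this point lie? The saddle point is early, and the path runs in one stage. The calculation assigns it a synchronicity of 0.96 at the transition state.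

Which partner gives electrons on the way there? Partner A has given up 0.04 e of charge at the transition state, and partner B has taken up 0.04 e of charge at the transition state.

What does it cost to bend each partner into shape? The level is ωB97M-V/def2-TZVP//B3LYP-D3(BJ)/def2-SVP in the gas phase and the energies are given in electronic energy, unless something else is named; a barrier is counted from the complex of the two partners. For the bending itself, the electronic distortion energy of partner B at B3LYP-D3(BJ)/def2-SVP in the gas phase, 8.4 kcal/mol, is smaller than that of partner A, 16.4 kcal/mol. The 16.4 kcal/mol of electronic energy to distort partner A, the 8.4 kcal/mol of electronic energy to distort partner B and the electronic interaction energy of -13.6 kcal/mol between them add up to the barrier of 11.2 kcal/mol in electronic energy above the separated molecules at B3LYP-D3(BJ)/def2-SVP in the gas phase.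

How high is the climb for the step as a whole? The calculation gives a barrier of 19.5 kcal/mol in electronic energy above the complex of the two partners at ωB97M-V/def2-TZVP//B3LYP-D3(BJ)/def2-SVP in the gas phase. The blind forecast of 13.0 kcal/mol for the barrier in electronic energy above the complex of the two partners at ωB97M-V/def2-TZVP//B3LYP-D3(BJ)/def2-SVP in the gas phase came out 6.5 kcal/mol too low.

And where does the step end? The path closes with a reaction energy of -81.7 kcal/mol in electronic energy between the minima at the two ends of the path at ωB97M-V/def2-TZVP//B3LYP-D3(BJ)/def2-SVP in the gas phase.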